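One bond has to form and two have to break in `COC(=O)C1(C(=O)OC)C[CH:5]([S@:7](C)=[O:8])[CH2:6]1>>COC(=O)C1(C(=O)OC)C[CH:5]=[CH:6]1.C[S:7][OH:8]`: H6-O8 forms, H6-C6 breaks and C5-S7 breaks. As drawn, from left to right, this step is a sulfoxide syn elimination.

The reactant `COC(=O)C1(C(=O)OC)C[CH:5]([S@:7](C)=[O:8])[CH2:6]1` contains a four-membered carbon ring, and one ring carbon bears two ester groups. That carbon is bonded to C6 and to the ring methylene, and the methylene is bonded to C5. C5 carries the sulfur S7, which bears a methyl group and O8. Its neighbour in the ring, C6, carries H6. So H6 has to pass from C6 to O8, and S7 has to leave C5 with O8 still attached.

Two molecules stand on the right of the arrow. One is `C[S:7][OH:8]`, in which S7-O8 drops to a single bond and O8 is bonded to the former H6. The other is `COC(=O)C1(C(=O)OC)[CH:6]=[CH:5]C1`, where C6-C5 rises to a double bond. The methyl group stays on S7 and both ester groups stay on their ring carbon.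

Two conventions apply from here on. In this account, what follows is electronic energy at B3LYP-D3(BJ)/def2-SVP in the gas phase, with each barrier counted from the minimum at the reactant end of the path, wherever nothing else is named. Further, the bond orders are of Wiberg's kind, in the IAO basis and the charges are IAO charges.

Follow H6 along the path, with C6 on one side and O8 on the other, and keep S7 on C5 in view: once 50% of the stretch of the path in which the bonds change lies behind, the electronic energy at B3LYP-D3(BJ)/def2-SVP in the gas phase has come to 27.5 kcal/mol above the minimum at the reactant end of the path; H6-O8 measures 1.28 Å (bond order 0.40), H6-C6 measures 1.32 Å (0.48), C5-S7 measures 2.43 Å (0.42).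

Where does the transition state lie? The transition state lies at 51% of the stretch of the path in which the bonds change.

How high does it stand? The calculation finds a 27.6 kcal/mol barrier at B3LYP-D3(BJ)/def2-SVP in the gas phase, in electronic energy, above the minimum at the reactant end of the path. Next to it stands a 39.7 kcal/mol barrier at ωB97M-V/def2-TZVP//B3LYP-D3(BJ)/def2-SVP in the gas phase, in electronic energy, above the minimum at the reactant end of the path.

Is this transition state early, central or late? Early or late is judged here by the bond orders: on average the three forming and breaking bonds have come 55% of their way at the transition state (early under 40%, late over 60%), which makes it central; the place on the way, in per cent of the stretch, is a second measure.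

The path runs in one stage. Do H6-C6 and H6-O8 change together or one after the other? Along the path H6-C6 and H6-O8 change together.

Which of these two has come further at the transition state? H6-C6 and H6-O8 are about equally far along at the transition state.

And at what point is each of the three bonds half changed? H6-O8 is half changed at 50% of the stretch of the path in which the bonds change, H6-C6 is half changed at 50% of that stretch and C5-S7 is half changed at 49% of that stretch.

Turn again to H6, with O8 on one side and C6 on the other, and to S7 on C5: once 98% of the stretch of the path in which the bonds change lies behind, the electronic energy at B3LYP-D3(BJ)/def2-SVP in the gas phase has come to 15.7 kcal/mol above the minimum at the reactant end of the path; H6-O8 measures 0.99 Å (bond order 0.79), H6-C6 measures 1.90 Å (0.07), C5-S7 measures 2.84 Å (0.07).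

At 98% of that stretch the path is not yet at its end: the energy there lies 4.6 kcal/mol above the minimum at the product end of the path. The step has a reaction energy of 11.1 kcal/mol at B3LYP-D3(BJ)/def2-SVP in the gas phase, in electronic energy, between the minima at the two ends of the path. The def2-SVP basis is too small for the bonds of oxidised sulfur. With the geometries unchanged, a better level, ωB97M-V/def2-TZVP, gives this step a reaction energy of +20.5 kcal/mol.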